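What has to happen in this step, `Fc1ccc([N:6]=[N+:9]=[N-:1])cc1.C[C:8]#[C:4]CO>>C[c:8]1[n:6](-c2ccc(F)cc2)[n:9][n:1][c:4]1CO`, and what do I allow for in the barrier of a next step of its kind?

Two bonds have to be made, N6-C8 and N1-C4, and no bond between the reacting atoms is broken outright: N6-N9, N9-N1 and C8-C4 all stay bonds, each of them changing its order. The step drawn here, read from left to right, is a 1,3-dipolar cycloaddition of an azide to an alkyne. Let us take the two molecules in turn, beginning with `Fc1ccc([N:6]=[N+:9]=[N-:1])cc1`. Its azide chain runs N6, N9, N1, drawn with double bonds N6-N9 and N9-N1, a formal positive charge on the central N9 and a formal negative charge on the terminal N1. N6 is the end of the chain that carries the benzene ring, and fluorine stands on that ring para to N6. The terminal N1 bears nothing beyond N9. The partner is `C[C:8]#[C:4]CO`, a chain of four carbons with C8-C4 as its triple bond. C8 bears a methyl group, and C4 bears a hydroxymethyl group, which makes this molecule a primary alcohol. Neither alkyne carbon carries a hydrogen. The two ends of the azide chain pair with the two alkyne carbons: N6 with C8 and N1 with C4. N9 gains no new partner. In `C[c:8]1[n:6](-c2ccc(F)cc2)[n:9][n:1][c:4]1CO` the new feature is a ring of five atoms, N6, N9, N1, C4 and C8, closed by N6-C8 and N1-C4. The formal charges are gone, and N6 keeps the fluorinated benzene ring as its substituent, while C8 keeps the methyl group and C4 the hydroxymethyl group.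

Gas phase, electronic energies, barriers from the separated molecules; the geometries come from B3LYP-D3(BJ)/def2-SVP. From B3LYP/def2-SVP to B3LYP-D3(BJ)/def2-SVP this step's barrier goes from 19.5 kcal/mol to 12.5 kcal/mol: by -7.0 kcal/mol. Among the 131 steps of its class computed alike the median move is -6.6 kcal/mol; between -8.0 kcal/mol and -5.2 kcal/mol lie eight of ten: this step lies inside that span. Add the class's median to a barrier at B3LYP/def2-SVP: in eight of ten or more of these steps the sum lay within 1.4 kcal/mol of the barrier at B3LYP-D3(BJ)/def2-SVP; on a next step of the class allow for as much. For this step too the sum came within the allowance: 12.9 kcal/mol, 0.4 kcal/mol from its barrier at B3LYP-D3(BJ)/def2-SVP; without the median added the miss is 7.0 kcal/mol; this step is one of the 131 steps counted.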